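I start with the drawing: `Cl[C:1]#[N+:8][N-:7]c1ccccc1.C[C:6]#[C:9]C(F)(F)F>>C[c:6]1[c:1](Cl)[n:8][n:7](-c2ccccc2)[c:9]1C(F)(F)F`. One partner is `Cl[C:1]#[N+:8][N-:7]c1ccccc1`. Chlorine sits on C1, and a phenyl ring sits on N7. The other partner is `C[C:6]#[C:9]C(F)(F)F`, with a methyl group on C6 and a trifluoromethyl group on C9. Its counterpart in the second member is `C[C:6]#[C:9]CO`, with a hydroxymethyl group on C9. That group on C9 is the one change. Two bonds form, C1-C6 and N7-C9. C9 is a reacting atom, so the change sits right on an atom that takes a new bond. I note that and move on.

What should the change do? The forecaster reasoned that the trifluoromethyl group would pull the empty orbital of the triple bond down in energy. It reasoned that the largest lobe of that orbital would sit on C6, where C1 should attack. The forecaster argued that both effects should strengthen the main interaction along the path. The forecaster judged the hydroxymethyl group close to neutral, and it thought that its hydroxyl could settle against the charged nitrogen in the complex. That contact would stabilise the starting point and add to the barrier as counted. The forecaster concluded that the trifluoromethyl member would have the lower barrier, and it guessed a size for the gap.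

Now the energies. Energies are given in electronic energy at ωB97M-V/def2-TZVP//B3LYP-D3(BJ)/def2-SVP in the gas phase, unless something else is named, and a barrier is counted from the complex of the two partners. The blind forecast that the trifluoromethyl member would have the lower barrier holds: the barrier in electronic energy above the complex of the two partners at ωB97M-V/def2-TZVP//B3LYP-D3(BJ)/def2-SVP in the gas phase for the trifluoromethyl member, 8.5 kcal/mol, is lower than that for the hydroxymethyl member, 9.8 kcal/mol. In the calculation, the barrier in electronic energy above the complex of the two partners at ωB97M-V/def2-TZVP//B3LYP-D3(BJ)/def2-SVP in the gas phase of the hydroxymethyl member lies 1.3 kcal/mol above that of the trifluoromethyl member. On the size of that difference, the blind forecast of 2.5 kcal/mol for the gap by which the trifluoromethyl member would lie below the other, both barriers taken in electronic energy above the complex of the two partners at ωB97M-V/def2-TZVP//B3LYP-D3(BJ)/def2-SVP in the gas phase, came out 1.2 kcal/mol too large, which counts as a hit.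

That settles the energies, and I turn to the two transition states. The change sits on C9. The bond I take up next is N7-C9. N7-C9 at the transition state of the trifluoromethyl member, 2.51 Å, is shorter than that bond at the transition state of the hydroxymethyl member, 2.66 Å. Then I go to the other new bond, C1-C6. C1-C6 at the transition state of the trifluoromethyl member, 2.35 Å, is longer than that bond at the transition state of the hydroxymethyl member, 2.29 Å.

How far has each new bond come? I need the yardstick for that: bond orders are Wiberg bond orders in the IAO basis, at B3LYP-D3(BJ)/def2-SVP. C1-C6 and N7-C9 are about equally far along at the transition state of the trifluoromethyl member. Across the pair, the two members are about the same in the share of its change in bond order that C1-C6 has made and the share of its change in bond order that N7-C9 has made, all at the transition state. On the position along the path, the transition state is early in both members.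

Where does each path end? The reaction energy in electronic energy between the minima at the two ends of the path at ωB97M-V/def2-TZVP//B3LYP-D3(BJ)/def2-SVP in the gas phase for the hydroxymethyl member, -109.1 kcal/mol, is higher than that for the trifluoromethyl member, -110.2 kcal/mol.

One question remains for me. Does the N7-C9 distance go along with the barrier in this pair?

In this pair the lower barrier in electronic energy above the complex of the two partners at ωB97M-V/def2-TZVP//B3LYP-D3(BJ)/def2-SVP in the gas phase goes with the shorter N7-C9 distance at the transition state.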